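In `c1coc([C:5](=[CH2:2])/[CH:4]=[CH:9]\[CH3:6])n1>>c1coc(/[C:5]([CH3:2])=[CH:4]/[CH:9]=[CH2:6])n1` the bond to be made is H6-C2 and the bond to be broken is H6-C6. As drawn, from left to right, this step is a [1,5]-sigmatropic hydrogen shift.

The reactant is an open chain of five carbons, C2, C5, C4, C9 and C6 in that sequence, with an oxazole ring on C5. At one end of the chain stands C2, a methylene carbon with two hydrogens, double-bonded to C5. C5 bears no hydrogen. Its remaining substituent is the oxazole ring, attached through the ring carbon that lies between the oxygen and the nitrogen. A single bond joins C5 to C4, and C4 is double-bonded to C9, each of these two atoms bearing one hydrogen. At the other end of the chain stands C6, a methyl carbon on C9, and H6 is one of its three hydrogens. The double bond between C4 and C9 is drawn cis, with C5 and C6 on the same side of it. The ring is the one substituent on the chain apart from hydrogen. None of its atoms carries a label, and none of its bonds stands among those that change.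

Along the chain, C6-C9 rises to a double bond and C4-C5 rises to a double bond, while C9-C4 drops to a single bond and C5-C2 drops to a single bond. New in the product are a methyl group at C2, which now holds the former H6, and a terminal methylene at C6. The ring and C9 are drawn trans across the new double bond between C5 and C4.

The geometries come from B3LYP-D3(BJ)/def2-SVP; the barriers, electronic energies in the gas phase, count from the reactant at its lowest located minimum. From B3LYP/def2-SVP to B3LYP-D3(BJ)/def2-SVP this step's barrier goes from 31.3 kcal/mol to 30.7 kcal/mol: by -0.6 kcal/mol. Among the 502 steps of its class computed alike the median move is -1.2 kcal/mol; between -2.9 kcal/mol and +0.6 kcal/mol lie eight of ten: this step lies inside that span. What to allow for on a next step of this class computed alike: 1.8 kcal/mol around the barrier at B3LYP/def2-SVP with the class's median added, as in eight of ten or more of these steps. On this step itself 31.3 kcal/mol with the median added gives 30.1 kcal/mol, 0.6 kcal/mol from the 30.7 kcal/mol at B3LYP-D3(BJ)/def2-SVP: within that allowance.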